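`C[N:8]=[N+:3]=[N-:5].C[C:7]([N+](=O)[O-])=[CH2:6]>>C[N:8]1[N:3]=[N:5][C@:7](C)([N+](=O)[O-])[CH2:6]1`

`Clc1cccc([N:8]=[N+:3]=[N-:5])c1.C[C:7]([N+](=O)[O-])=[CH2:6]>>C[C@@:7]1([N+](=O)[O-])[N:5]=[N:3][N:8](c2cccc(Cl)c2)[CH2:6]1`

The two reactions shown share their class: either one, taken from left to right as drawn, is a 1,3-dipolar cycloaddition of an azide to an alkene.

Single change between the two structures: the group on N8, a methyl group in the methyl member (top line) and a 3-chlorophenyl group in the 3-chlorophenyl member (bottom line). In the 3-chlorophenyl member, N8 is bonded to a carbon of the benzene ring, and the chlorine sits meta to that carbon. Left-hand side, either member: two molecules. One is the azide, the chain N8, N3, N5, with a formal plus on N3 and a formal minus on N5. The other is the same alkene in both members: C6 is its methylene end, and C7 carries a methyl group and the nitro group. Right-hand side, either member: one molecule, a five-membered ring running N8, N3, N5, C7, C6. New on the right are N8-C6 and N5-C7, two bonds that form. Nothing breaks outright, but C6-C7 drops to a single bond and N8-N3 drops to a single bond. The formal charges on N3 and N5 are gone. Now the changed group: on the left it is bonded to N8 of the azide, on the right to N8 of the ring. N8 is an atom whose bonds change, so the group sits directly on such an atom, on both sides.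

The same structures, those optimised in the gas phase, are used in both media; a difference of 1.0 kcal/mol or less is too close to call; above that, the lower reaction energy is the more negative or less positive one; right-hand side less left-hand side, taken between the separate, relaxed molecules of the two sides: that is either member's reaction energy; neither the kind of energy nor the level changes: each number is an electronic reaction energy at B3LYP-D3(BJ)/def2-SVP. For the reaction energy in the gas phase the calculation returns -28.2 kcal/mol for the methyl member and -27.1 kcal/mol for the 3-chlorophenyl member; the methyl member's reaction energy is the lower of the two, by 1.1 kcal/mol. The methyl member has a reaction energy of -29.0 kcal/mol in a conductor-like polarizable continuum model of acetonitrile, the 3-chlorophenyl member one of -28.0 kcal/mol; neither is named as the lower, since 1.0 kcal/mol is too close to call. The difference, the 3-chlorophenyl member's reaction energy less the methyl member's, is itself a reaction energy: that of a formal exchange, the 3-chlorophenyl member's reaction run forwards and the methyl member's run backwards. The step from the gas phase to the conductor-like model of acetonitrile changes the reaction energy of the methyl member by -0.8 kcal/mol and that of the 3-chlorophenyl member by -0.9 kcal/mol; with its sign, the difference is +1.1 kcal/mol before and +1.0 kcal/mol after the change, 0.1 kcal/mol apart. For 837 counted pairs from 758 reactions of the class, a pair's difference changes by a median of 0.5 kcal/mol, against 1.0 kcal/mol for a reaction energy alone, both as sizes; in eight pairs out of ten the change is 1.3 kcal/mol or less; 574 pairs can be ranked in the gas phase, and in the conductor-like model of acetonitrile the ranking is unchanged in 505, reversed in 8 and lost, as too close, in 61; this pair was itself counted for the class. On a further pair from this class, carry the difference in the gas phase over unchanged; eight times out of ten the difference in the conductor-like model of acetonitrile lies within 1.3 kcal/mol of that; the lower member stays the lower in 505 of 574 pairs that can be ranked; single reaction energies are shifted at least twice as much, 1.0 kcal/mol against 0.5 kcal/mol in the median; the counts compare one setting with the other and give no verdict on the continuum model. This pair: a change of 0.1 kcal/mol in the difference, within the 1.3 kcal/mol that covers eight pairs in ten; in the gas phase the lower reaction energy belongs to the methyl member; in the conductor-like model of acetonitrile the call is too close.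

How often such an estimate holds was counted on some computed cases of the class; for further cases it may hold less often.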